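I read the groups off the drawing. In `CS(=O)(=O)[N:2]=[N+:9]=[N-:7]`, N2 carries a methanesulfonyl group, N9 stands in the middle of the azide chain with a formal plus charge, and N7 is the end atom with a formal minus charge. In `c1cncc([C:3]#[CH:4])c1`, C3 carries the pyridine ring and C4 carries a hydrogen. The product is `CS(=O)(=O)[n:2]1[n:9][n:7][c:3](-c2cccnc2)[cH:4]1`. I trace the new ring in it: the sulfonyl-bearing nitrogen, two more nitrogens, then two carbons, so it has five members. N2-C4 forms. N7-C3 forms. That makes two new bonds. The sulfonyl group ends up on a ring nitrogen next to the hydrogen-bearing carbon, and the pyridine ring ends up on the carbon next to a ring nitrogen.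

As drawn, from left to right, this step is a 1,3-dipolar cycloaddition of an azide to an alkyne.

Now I want a number for the climb over the saddle point. The saddle point and the minima on both sides were optimised at B3LYP-D3(BJ)/def2-SVP, in gas phase. Every other level in this text is a single point on those structures. Unless something else is named, an energy here is an electronic energy at B3LYP-D3(BJ)/def2-SVP in the gas phase and a barrier is counted from the separated molecules.

What does each other level do to the barrier? How far apart do the numbers stand? I take the levels in the order their names give me.

I keep the basis set and take away the correction term. With B3LYP-D3(BJ)/def2-SVP as the reference, B3LYP/def2-SVP//B3LYP-D3(BJ)/def2-SVP gives a barrier, counted from the separated molecules, that is 6.2 kcal/mol higher, in electronic energy in the gas phase. I put the correction back and change the basis set. With B3LYP-D3(BJ)/def2-SVP as the reference, B3LYP-D3(BJ)/6-31G(d)//B3LYP-D3(BJ)/def2-SVP gives a barrier, counted from the separated molecules, that is 1.2 kcal/mol lower, in electronic energy in the gas phase. Now I change the functional and the basis set at once. With B3LYP-D3(BJ)/def2-SVP as the reference, M06-2X/6-311+G(d,p)//B3LYP-D3(BJ)/def2-SVP gives a barrier, counted from the separated molecules, that is 5.1 kcal/mol higher, in electronic energy in the gas phase. The last name also differs in both. With B3LYP-D3(BJ)/def2-SVP as the reference, PBE0-D3(BJ)/def2-TZVP//B3LYP-D3(BJ)/def2-SVP gives a barrier, counted from the separated molecules, that is 3.4 kcal/mol higher, in electronic energy in the gas phase.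

I have the shifts. Now I turn to the barriers themselves, in the same order. I begin with a barrier of 15.0 kcal/mol above the separated molecules, in electronic energy at B3LYP-D3(BJ)/def2-SVP in the gas phase. Then I write down a barrier of 21.2 kcal/mol above the separated molecules, in electronic energy at B3LYP/def2-SVP//B3LYP-D3(BJ)/def2-SVP in the gas phase. The next entry is a barrier of 13.8 kcal/mol above the separated molecules, in electronic energy at B3LYP-D3(BJ)/6-31G(d)//B3LYP-D3(BJ)/def2-SVP in the gas phase. After it comes a barrier of 20.1 kcal/mol above the separated molecules, in electronic energy at M06-2X/6-311+G(d,p)//B3LYP-D3(BJ)/def2-SVP in the gas phase. I close this series with a barrier of 18.4 kcal/mol above the separated molecules, in electronic energy at PBE0-D3(BJ)/def2-TZVP//B3LYP-D3(BJ)/def2-SVP in the gas phase.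

The other end of the step is still open. What lies between the separate molecules on the two sides? I go through the levels once again. The series opens with a reaction energy of -68.5 kcal/mol between the separate, relaxed molecules of the two sides, in electronic energy at B3LYP-D3(BJ)/def2-SVP in the gas phase. Its second entry is a reaction energy of -62.2 kcal/mol between the separate, relaxed molecules of the two sides, in electronic energy at B3LYP/def2-SVP//B3LYP-D3(BJ)/def2-SVP in the gas phase. Then I note a reaction energy of -68.9 kcal/mol between the separate, relaxed molecules of the two sides, in electronic energy at B3LYP-D3(BJ)/6-31G(d)//B3LYP-D3(BJ)/def2-SVP in the gas phase. Next stands a reaction energy of -66.9 kcal/mol between the separate, relaxed molecules of the two sides, in electronic energy at M06-2X/6-311+G(d,p)//B3LYP-D3(BJ)/def2-SVP in the gas phase. The series closes with a reaction energy of -69.9 kcal/mol between the separate, relaxed molecules of the two sides, in electronic energy at PBE0-D3(BJ)/def2-TZVP//B3LYP-D3(BJ)/def2-SVP in the gas phase.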